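Question: for the ring closure `C=[C:3]=[CH:6][CH:8]=[C:7]=[N:5]C>>C=[C:3]1[N+:5](C)=[C-:7][CH:8]=[CH:6]1`, how high is the barrier, what is the N5-C3 distance at the saddle point, and where along the path does the saddle point lie?

The forecaster could see the two drawn structures, the list of bonds that change, the level and the medium; it could see no energy, no distance and no bond order. The open chain `C=[C:3]=[CH:6][CH:8]=[C:7]=[N:5]C` carries a cumulated carbon unit at one end and a cumulated carbon-nitrogen unit with a methyl group on nitrogen at the other. The ring `C=[C:3]1[CH:6]=[CH:8][C-:7]=[N+:5]1C` has five members, an exocyclic methylene group on C3, a formal positive charge on N5 and a formal negative charge on C7. One bond, N5-C3, forms, and none breaks.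

The forecaster mistakenly reasoned that the lone pair on N5 could reach an orbital on C3 lying in the same plane, and that no twisting would be needed for the closure; in the open chain that lone pair in fact points out of the plane of the forming ring, and the methylene group must twist into that plane. It thought that this supposed overlap should keep the barrier down. The forecaster argued that the separated charges of the ring would be poorly stabilised without a surrounding medium, and that bending both cumulated arms inward would add to the cost. The forecaster concluded that the ring should lie above the open chain in energy, and that the saddle point would therefore be pushed toward the product. On the distance, it expected the new bond to be advanced at the saddle point.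

Now the calculation, starting with geometry. The reacting atoms form a ring of five atoms at the saddle point, which has a single imaginary frequency of 472i cm-1, and the path has a single stage. The optimised saddle point shows an N5-C3 distance of 2.13 Å at the transition state, against an N5-C3 distance of 1.43 Å at the product end of the path. The blind forecast of 2.00 Å for N5-C3 at the transition state was 0.13 Å too short, which counts as a hit.

The energies need a convention: what follows is electronic energy at M06-2X/def2-TZVP on geometries from B3LYP-D3(BJ)/def2-SVP in the gas phase wherever nothing else is named, with each barrier counted from the minimum at the reactant end of the path. The two ends of the path are separated by a -4.1 kcal/mol reaction energy in electronic energy between the minima at the two ends of the path at M06-2X/def2-TZVP//B3LYP-D3(BJ)/def2-SVP in the gas phase. At this level, the forecaster's guess that the ring would lie above the open chain does not hold. For the climb, two other functionals come in beside the reference one. One of them yields a 31.5 kcal/mol barrier in electronic energy above the minimum at the reactant end of the path at B3LYP-D3(BJ)/def2-SVP in the gas phase. Another yields a 35.6 kcal/mol barrier in electronic energy above the minimum at the reactant end of the path at ωB97M-V/def2-TZVP//B3LYP-D3(BJ)/def2-SVP in the gas phase. The reference treatment arrives at a 37.3 kcal/mol barrier in electronic energy above the minimum at the reactant end of the path at M06-2X/def2-TZVP//B3LYP-D3(BJ)/def2-SVP in the gas phase. As to this height, the blind forecast of 21.0 kcal/mol for the barrier in electronic energy above the minimum at the reactant end of the path at M06-2X/def2-TZVP//B3LYP-D3(BJ)/def2-SVP in the gas phase was 16.3 kcal/mol too low.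

What remains is the position of the saddle point along the path, and here by bond order is meant the Wiberg bond order in the IAO basis, by charge the IAO charge, at B3LYP-D3(BJ)/def2-SVP. The new contact carries a bond order of 0.35 for N5-C3 at the transition state, and N5-C3 stands at 32% of its change in bond order. Around the ring the calculation finds a bond order of 1.93 for N5-C7, a bond order of 1.44 for C8-C7 and a bond order of 1.37 for C8-C6. The remaining ring bond has a bond order of 1.50 for C6-C3. The nitrogen carries -0.21 e on N5 at the reactant end of the path and -0.12 e on N5 at the transition state. Concerning the position: the blind forecast that the transition state would be late does not hold: the transition state is early.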